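What can be read off the drawings before anything is computed? The alkene `C[C:3](C)=[CH:1]F` bears a fluorine on C1 and two methyl groups on C3. Its partner `Clc1ccc([C:5](=[O:7])[O:8][OH:9])cc1` is a peroxyacid: C5 holds the carbonyl oxygen O7 and the peroxy oxygen O8, O8 is bonded to O9, and O9 carries H9. A 4-chlorophenyl ring sits on C5. The step as drawn is `C[C:3](C)=[CH:1]F.Clc1ccc([C:5](=[O:7])[O:8][OH:9])cc1>>C[C:3]1(C)[C@H:1](F)[O:9]1.Clc1ccc([C:5]([OH:7])=[O:8])cc1`. C3-O9 and C1-O9 form, H9-O7 forms, and O9-H9 and O9-O8 break. C3-C1 drops to a single bond, O8-C5 rises to a double bond and C5-O7 drops to a single bond.

The second member, `[O:7]=[C:5]([O:8][OH:9])c1c(F)c(F)c(F)c(F)c1F`, has a pentafluorophenyl ring on C5 in place of the 4-chlorophenyl ring. The alkene stays as it was. C5 is in none of the bonds that form or break, but it is bonded to O7 and O8, and both of those gain or lose a bond. The change therefore sits next to the reacting atoms.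

What should that change do? The forecaster reasoned that electron-withdrawing groups on the ring would make O9 more electrophilic and would help the carboxylate part leave. The forecaster expected a single para chlorine to pull only mildly. Five fluorines should pull much more strongly. The forecaster concluded that the pentafluorophenyl peroxyacid would have the lower barrier, and it guessed how wide the gap would be.

The setting, unless another is named: electronic energy, ωB97M-V/def2-TZVP//B3LYP-D3(BJ)/def2-SVP, the gas phase; a barrier is measured from the separated molecules. On direction: the blind forecast that the pentafluorophenyl member would have the lower barrier holds: the barrier in electronic energy above the separated molecules at ωB97M-V/def2-TZVP//B3LYP-D3(BJ)/def2-SVP in the gas phase for the 4-chlorophenyl member, 20.1 kcal/mol, is higher than that for the pentafluorophenyl member, 17.7 kcal/mol. The blind forecast of 2.5 kcal/mol for the gap by which the pentafluorophenyl member would lie below the other, both barriers taken in electronic energy above the separated molecules at ωB97M-V/def2-TZVP//B3LYP-D3(BJ)/def2-SVP in the gas phase, came out 0.1 kcal/mol too large, which counts as a hit. What has to be known next is the difference itself, from one member to the other. The barrier in electronic energy above the separated molecules at ωB97M-V/def2-TZVP//B3LYP-D3(BJ)/def2-SVP in the gas phase of the pentafluorophenyl member lies 2.4 kcal/mol below that of the 4-chlorophenyl member.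

What do the two transition states look like? The bond orders are of Wiberg's kind, in the IAO basis, at B3LYP-D3(BJ)/def2-SVP. The transition state is early in both members. The questions start at O7, on the side of the changed group: how long is H9-O7 in each member? H9-O7 at the transition state of the 4-chlorophenyl member, 1.63 Å, is shorter than that bond at the transition state of the pentafluorophenyl member, 1.70 Å. And on the alkene side, at C1? C1-O9 at the transition state of the 4-chlorophenyl member, 2.08 Å, is shorter than that bond at the transition state of the pentafluorophenyl member, 2.12 Å. What of the remaining bonds and the evenness of the change? The two members are about the same in the C3-O9 distance, the O9-H9 distance, the O9-O8 distance, the mean share of their change in bond order that the several forming and breaking bonds have made and the synchronicity, all at the transition state.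

Within each member, which bonds have come how far? C1-O9 and C3-O9 are about equally far along at the transition state of the 4-chlorophenyl member, and at the transition state of the 4-chlorophenyl member, O9-H9 is less advanced than O9-O8. Now the other ring: at the transition state of the pentafluorophenyl member, C3-O9 and C1-O9 are about equally far along, and O9-O8 is further along than C1-O9 at the transition state of the pentafluorophenyl member.

Where does the step end? The reaction energy in electronic energy between the separate, relaxed molecules of the two sides at ωB97M-V/def2-TZVP//B3LYP-D3(BJ)/def2-SVP in the gas phase for the 4-chlorophenyl member, -58.3 kcal/mol, and that for the pentafluorophenyl member, -58.8 kcal/mol, are about the same. How far does the order of the barriers hang on the level of theory? The barrier in electronic energy above the separated molecules at B3LYP-D3(BJ)/def2-SVP in the gas phase for the pentafluorophenyl member, 7.3 kcal/mol, is lower than that for the 4-chlorophenyl member, 9.4 kcal/mol.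

Does the H9-O7 distance at the transition state go along with the barrier in this pair?

In this pair the lower barrier in electronic energy above the separated molecules at ωB97M-V/def2-TZVP//B3LYP-D3(BJ)/def2-SVP in the gas phase goes with the longer H9-O7 distance at the transition state.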